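Start at the reactant end of the path, before any bond has started to change. The whole step is drawn as `CCC[C@H:5]1[CH2:8][O:1][C:9]1=O>>CCC[CH:5]=[CH2:8].O=[C:9]=[O:1]`. As drawn, from left to right, this step is a loss of carbon dioxide from a beta-lactone ([2+2] cycloreversion to an alkene).

What do you have in hand at this end? One molecule, `CCC[C@H:5]1[CH2:8][O:1][C:9]1=O`, and it holds a four-membered ring. Walk round that ring and you meet C5, C8, O1 and C9, and then you are back at C5.

Which atom carries what? C5 bears a propyl chain and one hydrogen, and it is the one stereocentre in the drawing. C8 is a methylene group: two hydrogens, and its two ring neighbours, C5 and O1. O1 is the ring oxygen, bonded to C8 on one side and to C9 on the other. C9 is a carbonyl carbon with no hydrogen on it. Its double bond to an oxygen outside the ring stands on both sides of the arrow, and that outer oxygen carries no label. So the propyl chain is the one carbon substituent on the ring, and it sits on C5, right next to the carbonyl carbon.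

Now look across the arrow. What must change to get there? On the right stand two molecules, `[CH2:8]=[CH:5]CCC` and `O=[C:9]=[O:1]`, so the ring has to come apart into two pieces. C5-C9 breaks, which parts the carbon with the propyl chain from the carbonyl carbon. C8-O1 breaks, which parts the methylene carbon from the ring oxygen. Those are two bonds on opposite sides of the ring, and they share no atom. The other two ring bonds remain, and each gains a second bond: C5-C8 rises to a double bond, and O1-C9 rises to a double bond.

Where does each atom end up? C5 and C8 leave as the two carbons of the alkene. C5 keeps its hydrogen and its propyl chain, C8 keeps its two hydrogens, and C5 is a stereocentre no longer. C9 leaves with O1 and with the unlabelled oxygen, and it now has a double bond to each of them.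

Energies are electronic, at B3LYP-D3(BJ)/def2-SVP in the gas phase, counted from the minimum at the reactant end of the path; how far a bond has come means the share made of its change in Wiberg bond order between the path's two ends. This step's barrier is 40.2 kcal/mol and its reaction energy -14.1 kcal/mol. At the saddle point C5-C9 measures 1.82 Å (bond order 0.51) and C8-O1 measures 2.09 Å (bond order 0.25). There the two breaking bonds have come 59% of their way on the mean; in its class, 132 steps computed alike, the median is 59% and eight of ten lie between 57% and 61%: this step lies inside that span. Halved at the median of their reaction energies, -14.7 kcal/mol, these steps show a median of 59% at the saddle points of the more downhill half and of 59% in the other half: in this class the two halves do not part clearly; this step is of the less downhill half. Three classes computed alike, in the order of their median reaction energies, each with that median and with the median of how far the bonds have come at its saddle points: 61 steps of the kind a 1,3-dipolar cycloaddition of an azimine to an alkyne: -51.5 kcal/mol, 30%; 164 steps of the kind a 6 pi electrocyclic ring closure: -21.8 kcal/mol, 40%; this step's own class, 132 steps: -14.7 kcal/mol, 59%. Of every 100 steps of this step's class 0 have the bond in C5-C9's place further along at the saddle point, 98 the one in C8-O1's place, and in 2 the two are level or no call can be made; in this step C8-O1 is the further along.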